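Start with what the forecaster could see, and what not. It saw the two structures and the list of bonds that change, and it saw no number from the calculation. You are in the same position for the moment, so look at the molecules. Partner A is `NO[C:3]1([NH2:1])C[CH2:9]1`, which bears N1, C3, H1 and C9, and partner B is `[CH2:6]=[NH:2]`, which bears N2 and C6.

What is there to read off? Partner A carries a three-membered ring. C3 sits in that ring and bears two groups: the amino group with N1 and H1, and an amino group linked through oxygen. C9 is a methylene carbon of the same ring. Partner B has a double bond between C6 and N2.

Which bonds are involved? C9-C3 breaks and C6-C9 forms. N1-H1 breaks and N2-H1 forms. C3-N1 rises to a double bond, and C6-N2 drops to a single bond. Walk round the reacting atoms, H1, N1, C3, C9, C6 and N2, and you have a ring of six atoms at the transition state.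

What would you make of that? The forecaster reasoned that four forming and breaking bonds at once would cost energy. It expected the opening of the ring to ease this cost somewhat. It thought that lining up the ring bond with partner B and passing the hydrogen across would add distortion. The forecaster guessed a single figure for the barrier on these lines of thought.

It also had to commit on the geometry. The forecaster pictured C9-C3 as stretched past a normal single bond and still not severed. It expected C6-C9 to be still long at the transition state, because the new carbon-carbon bond should form relatively late compared with the ring opening. The forecaster concluded that the transition state would be central, near the middle of the path.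

Now for the calculation, and first a convention: unless something else is named, an energy here is an electronic energy at ωB97M-V/def2-TZVP on geometries from B3LYP-D3(BJ)/def2-SVP in the gas phase, and a barrier is counted from the separated molecules.

How high is the climb? The barrier in electronic energy above the separated molecules in the gas phase, always with the saddle point and the minima on both sides as optimised at B3LYP-D3(BJ)/def2-SVP, comes to 30.8 kcal/mol at B3LYP-D3(BJ)/def2-SVP, 42.2 kcal/mol at M06-2X/def2-TZVP and 42.2 kcal/mol at ωB97M-V/def2-TZVP. The blind forecast of 38.0 kcal/mol for the barrier in electronic energy above the separated molecules at ωB97M-V/def2-TZVP//B3LYP-D3(BJ)/def2-SVP in the gas phase lies 4.2 kcal/mol under the calculated value.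

Where does that energy go? Split the transition state into its two partners and look at each one. The 53.8 kcal/mol of electronic energy to distort partner A, the 5.6 kcal/mol of electronic energy to distort partner B and the electronic interaction energy of -28.6 kcal/mol between them add up to the barrier of 30.8 kcal/mol in electronic energy above the separated molecules at B3LYP-D3(BJ)/def2-SVP in the gas phase. The electronic distortion energy of partner A at B3LYP-D3(BJ)/def2-SVP in the gas phase, 53.8 kcal/mol, is larger than that of partner B, 5.6 kcal/mol.

Now the geometry, one bond at a time. For the ring bond, the calculation has C9-C3 measuring 1.50 Å at the reactant end of the path and then C9-C3 measuring 2.15 Å at the transition state. The forecast of 2.02 Å for C9-C3 is 0.13 Å shorter than the calculated value and counts as a hit.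

And the forming carbon-carbon bond? The optimised structures have C6-C9 measuring 1.54 Å at the product end of the path and C6-C9 measuring 2.39 Å at the transition state. The forecast of 2.20 Å for C6-C9 is 0.19 Å shorter than the calculated value.

The hydrogen on its way across comes with N1-H1 measuring 1.15 Å and N2-H1 measuring 1.49 Å.

The bond orders are of Wiberg's kind, in the IAO basis and the charges are IAO charges, at B3LYP-D3(BJ)/def2-SVP.

Does charge pass between the partners? Partner A has given up 0.14 e of charge at the transition state, and partner B has taken up 0.14 e of charge at the transition state. On the frontier orbitals of the separate molecules, the gap from the HOMO of partner A to the LUMO of partner B at B3LYP-D3(BJ)/def2-SVP, 5.9 eV, is smaller than the gap from the HOMO of partner B to the LUMO of partner A at B3LYP-D3(BJ)/def2-SVP, 8.8 eV. Now go atom by atom. Look at C9: the path starts with a charge of -0.29 e on C9 at the reactant end of the path and reaches a charge of -0.46 e on C9 at the transition state. On N2 the pair is a charge of -0.40 e on N2 at the reactant end of the path and a charge of -0.50 e on N2 at the transition state.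

What of the two bonds that are neither made nor broken? The transition state has C3-N1 with a bond order of 1.41 and C6-N2 with a bond order of 1.60.

Finally, how far has each of the other four bonds come? Take the two carbon-carbon bonds: C9-C3 stands at 70% of its change in bond order, and C6-C9 stands at 37% of its change in bond order. Then take the two bonds to hydrogen: N1-H1 stands at 35% of its change in bond order, and N2-H1 stands at 32% of its change in bond order. Along the path N1-H1 and N2-H1 change together. The four forming and breaking bonds have made 44% of their change in bond order on average at the transition state. The blind forecast that the transition state would be central holds: the transition state is central.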